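How far, and which way, is the barrier of this step corrected, and what margin belongs on a further step of its class?

Start with the groups around the reacting atoms in `CC[C@@H:4](N)[C:6]#[N:1]>>CC[C@@H:4](N)[N+:1]#[C-:6]`: C4 carries an ethyl group, an amino group and one hydrogen, and its fourth bond goes to C6, the carbon of a cyano group. The steps of one class all share one pattern of changing bonds between the same elements; in this step a carbon-nitrogen bond forms and a carbon-carbon bond breaks; the members are steps that start from one molecule, taken from two public data sets and computed anew. In the steps of one class the same bonds change and the same ones share an atom; the members have at most 10 non-hydrogen atoms.

Now go through the reactant patiently. It is an open-chain nitrile of six non-hydrogen atoms, with four different groups on C4, which makes C4 a stereocentre. C6 has two partners as drawn: C4 through a single bond and N1 through a triple bond. N1 is a terminal atom, bonded to C6 alone and drawn with no formal charge.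

Three atoms take part in the change: C4, C6 and N1. In this one step, C4-C6 breaks and the new bond C4-N1 forms, so the cyano unit remains on C4 but is now attached through its nitrogen. The product carries an isocyano group on C4. In that group, N1 bears C4 and the triple bond to C6, with a formal positive charge, and C6 is a terminal carbon with a formal negative charge.

Measured from the minimum at the reactant end of the path, the two barriers share one level, B3LYP-D3(BJ)/def2-SVP, which also gave geometries and harmonic frequencies; the gas counts as ideal, 1 atm, 298.15 K; in this class one molecule passes through the saddle point. From electronic to Gibbs free energy a barrier adds three changes: zero-point energy, thermal enthalpy, and entropy times minus the temperature. This step's barrier: 48.5 kcal/mol in electronic energy, 46.4 kcal/mol in free energy; the correction is -2.1 kcal/mol. A lone molecule gives up neither its translation nor much of its rotation on the way up, so the entropy term stays small: -0.5 kcal/mol. 250 of this class's steps give a median correction of -2.0 kcal/mol; their middle four fifths span -3.3 kcal/mol to -1.3 kcal/mol; the step told here lies inside that range. For a further step of the class: its electronic barrier less 2.0 kcal/mol, margin 1.3 kcal/mol: enough in at least four of five counted steps. On this step the rule predicts 46.5 kcal/mol, the calculation finds 46.4 kcal/mol, 0.1 kcal/mol away, inside the margin.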